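What does this step do to its atoms, and how far does its barrier depend on the way it is calculated?

Begin with the drawing, `N[CH:2]([CH:6]=O)[CH:4]=O>>N[CH:2]=[C:6]=O.O=[CH2:4]`. The reactant, `N[CH:2]([CH:6]=O)[CH:4]=O`, is aminomalonaldehyde: C2 carries an amino group and one hydrogen, and its two neighbours C4 and C6 are the carbons of two aldehyde groups. What changes in this step is this: a carbon-hydrogen bond forms, a carbon-carbon bond breaks, a carbon-hydrogen bond breaks and a carbon-carbon single bond becomes a double bond; the class of this step holds steps that start from one molecule, taken from two public data sets and computed anew, that share one pattern of such changes with it. For the class it counts which bonds change and which of them share an atom, nothing else in the molecule; no member has more than 10 non-hydrogen atoms.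

Now take the reacting atoms in turn. C6 holds H6 as its aldehyde hydrogen, a double bond to oxygen and a single bond to C2. C4 holds its own hydrogen, a double bond to oxygen and a single bond to C2. H6 is the hydrogen that changes partner: C6-H6 breaks and C4-H6 forms, and C2-C4 breaks in the same step. At the saddle point, the reacting atoms C2, C4, C6 and H6 form a ring of four atoms. C2-C6 rises to a double bond. The step ends in two molecules. One is aminoketene, `N[CH:2]=[C:6]=O`, where C6 now bears its oxygen and the new double bond to C2. The other is formaldehyde, `[CH2:4]=O`, whose carbon C4 now bears two hydrogens, the former H6 among them, besides its oxygen.

The geometries come from B3LYP-D3(BJ)/def2-SVP; the barriers, electronic energies in the gas phase, count from the minimum at the reactant end of the path. From B3LYP-D3(BJ)/def2-SVP to ωB97M-V/def2-TZVP this step's barrier goes from 57.9 kcal/mol to 66.8 kcal/mol: by +8.9 kcal/mol. That move has a median of +2.7 kcal/mol in its class (309 steps computed alike) and runs from +0.1 kcal/mol to +5.4 kcal/mol in eight of ten: this step lies over the upper end of that span. The barrier at ωB97M-V/def2-TZVP of a next step computed alike is estimated by its barrier at B3LYP-D3(BJ)/def2-SVP with the class's median added, give or take 2.7 kcal/mol: eight of ten or more of the counted steps lay inside. Taken as it is, this step's barrier at B3LYP-D3(BJ)/def2-SVP misses the one at ωB97M-V/def2-TZVP by 8.9 kcal/mol; with the median added it reads 60.6 kcal/mol and misses by 6.2 kcal/mol: outside the allowance. The 309 steps counted include this step.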